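The groups on the reacting atoms are in plain view in the drawing: `C/[N+:7]([CH2-:6])=[CH:1]\C#N.CC(=O)[C:2](C)=[CH2:8]>>CC(=O)[C@@:2]1(C)[C@H:1](C#N)[N:7](C)[CH2:6][CH2:8]1`. The step drawn here, read from left to right, is a 1,3-dipolar cycloaddition of an azomethine ylide to an alkene. The ylide `[CH2-:6]/[N+:7](C)=[CH:1]/C#N` has three atoms in play: the methylene end C6, the central nitrogen N7 and the carbon C1. N7 carries a methyl group and the formal positive charge. C6 carries two hydrogens and the formal negative charge. C1 carries one hydrogen and a cyano group. N7 is drawn with a double bond to C1 and a single bond to C6. The alkene `[CH2:8]=[C:2](C)C(C)=O` is a methyl ketone with its carbon-carbon double bond right next to the carbonyl group. Its C2 bears a methyl group and the acetyl group, and its C8 is a methylene end with two hydrogens. So each partner brings one carbon with a substituent and one methylene end. C1-C2 forms, joining the carbon with the cyano group to the carbon with the acetyl group. At the other end of the two partners, C6-C8 forms and joins the two methylene ends. C2-C8 drops to a single bond, and so does C1-N7. The transition state of this step is exo, with the acetyl carbonyl group s-cis to the reacting C2-C8 double bond. The product `CC(=O)[C@:2]1(C)[CH2:8][CH2:6][N:7](C)[C@H:1]1C#N` has a new five-membered ring of C1, C2, C8, C6 and N7, and it carries no formal charges. C2 now bears the methyl and acetyl groups on a quaternary carbon, C1 keeps its hydrogen and cyano group, and N7 is a neutral ring amine with its methyl group. Electronic energies in the gas phase, barriers from the complex of the two partners; both levels on geometries from B3LYP-D3(BJ)/def2-SVP. From the separated molecules this step's barrier at B3LYP/def2-SVP reads 2.8 kcal/mol; they first bind to a complex 1.1 kcal/mol below them, and from that complex the barriers here are counted. Keep basis-set superposition in mind: with a double-zeta basis, partners that sit close use each other's basis functions, so the complex and the saddle point both come out a few kcal/mol too low relative to the separated molecules. -1.4 kcal/mol: by so much this step's barrier moves from B3LYP/def2-SVP, 3.9 kcal/mol, to B3LYP-D3(BJ)/def2-SVP, 2.5 kcal/mol. Of its class 308 steps are computed alike: for them that move has a median of -2.1 kcal/mol, and eight of ten lie between -3.2 kcal/mol and -1.3 kcal/mol: this step lies inside that span. In eight of ten or more of these steps the class's median, added to the barrier at B3LYP/def2-SVP, gave the barrier at B3LYP-D3(BJ)/def2-SVP to within 1.1 kcal/mol: on a next step of the class computed alike allow for that much. This step's own sum, 1.8 kcal/mol, misses its barrier at B3LYP-D3(BJ)/def2-SVP by 0.7 kcal/mol: within the allowance; without the median added the miss is 1.4 kcal/mol; this step is itself among the 308 steps counted.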